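Which bonds have to be made and broken in `C/[N+:9]([CH2-:3])=[CH:6]/C#N.CO[C:2](C)=[CH2:8]>>CO[C@@:2]1(C)[C@@H:6](C#N)[N:9](C)[CH2:3][CH2:8]1`, and what does its barrier come to?

Two bonds have to be made, C6-C2 and C3-C8, and no bond has to be broken: C2-C8 drops to a single bond. The step drawn here, read from left to right, is a 1,3-dipolar cycloaddition of an azomethine ylide to an alkene.

Take the ylide as it is drawn. Its three-atom unit runs C3, N9, C6. C3 is a methylene end that carries the formal negative charge and is joined by a single bond to N9. N9 carries the formal positive charge and a methyl group, and it has a double bond to C6. C6 bears one hydrogen and a cyano group, and the drawing places that cyano group on the same side of the double bond as C3. The molecule as a whole is neutral, with its two formal charges on neighbouring atoms.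

In the alkene, C8 is a methylene end with two hydrogens. C2 bears a methyl group and a methoxy group, whose oxygen is bonded directly to C2.

The pairing is end to end: the cyano-bearing C6 meets the carbon that holds the methoxy group, and the methylene end C3 meets the methylene end C8. The transition state of this step has the endo shape. Endo and exo go by the alkene's methyl group here, and not by its ether group.

The product is neutral and holds a new five-membered ring of C2, C6, N9, C3 and C8. N9 is now an amine nitrogen with three single bonds, and C2 and C6 are neighbouring stereocentres, each with its configuration as drawn.

Electronic energies in the gas phase, barriers from the separated molecules; both levels on geometries from B3LYP-D3(BJ)/def2-SVP. Between B3LYP/def2-SVP and B3LYP-D3(BJ)/def2-SVP this step's barrier moves by -9.6 kcal/mol: from 14.7 kcal/mol to 5.1 kcal/mol. That move has a median of -9.1 kcal/mol in its class (61 steps computed alike) and runs from -10.1 kcal/mol to -7.9 kcal/mol in eight of ten: this step lies inside that span. Add the class's median to a barrier at B3LYP/def2-SVP: in eight of ten or more of these steps the sum lay within 1.2 kcal/mol of the barrier at B3LYP-D3(BJ)/def2-SVP; on a next step of the class allow for as much. Held against this step: the sum, 5.6 kcal/mol, lies 0.5 kcal/mol from the barrier at B3LYP-D3(BJ)/def2-SVP, 5.1 kcal/mol: inside the allowance.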